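`CC(C)/[C:6](=[C:1](\C)[CH-:5][N+:3](C)=[CH2:10])[CH3:9]`

Bonds to track: H9-C10 forms and H9-C9 breaks, in `CC(C)/[C:6](=[C:1](\C)[CH-:5][N+:3](C)=[CH2:10])[CH3:9]>>CC(C)[C:6](/[C:1](C)=[CH:5]\[N:3](C)[CH3:10])=[CH2:9]`. H9 starts on C9, a methyl carbon attached to C6, and ends on C10, the methylene end attached to N3. The rest I read off the drawing. On the left, C6 and C1 share a double bond, C5 carries the formal minus charge, and N3 carries the formal plus charge and a double bond to C10. On the right, both formal charges are gone. C9-C6 rises to a double bond, C1-C5 rises to a double bond, C6-C1 drops to a single bond and N3-C10 drops to a single bond. The chain C9, C6, C1, C5, N3, C10 links the carbon that gives up H9 to the carbon that takes it.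

The step drawn here, read from left to right, is a [1,6] shift of hydrogen from a methyl group, cis to the dipole on the far carbon of the vinyl group, to the methylene end of a vinyl azomethine ylide, giving an N-methyl-1-aminodiene.

What I want pinned down for later: how high is the saddle point between these two structures? From which starting point is that height counted? And how far does the number move when the level changes on the same geometries?

Convention for these notes: here the level is ωB97M-V/def2-TZVP//B3LYP-D3(BJ)/def2-SVP in the gas phase, energies are told in electronic energy and a barrier is measured from the reactant at its lowest located minimum, save where something else is named. The calculation places the saddle point at a barrier that comes to 7.0 kcal/mol in electronic energy above the reactant at its lowest located minimum at ωB97M-V/def2-TZVP//B3LYP-D3(BJ)/def2-SVP in the gas phase.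

Now the starting point. One molecule goes in, so the count begins at a minimum of that molecule. Taken from the path's own end, the count stands at a barrier that comes to 7.0 kcal/mol in electronic energy above the minimum at the reactant end of the path at ωB97M-V/def2-TZVP//B3LYP-D3(BJ)/def2-SVP in the gas phase.

Next, the levels, side by side. With the saddle point and the minima on both sides kept as optimised at B3LYP-D3(BJ)/def2-SVP, the barrier in electronic energy above the reactant at its lowest located minimum in the gas phase comes to 3.7 kcal/mol at B3LYP-D3(BJ)/def2-SVP, 5.9 kcal/mol at B3LYP-D3(BJ)/def2-TZVP, 6.2 kcal/mol at ωB97X-D/def2-TZVP and 7.0 kcal/mol at ωB97M-V/def2-TZVP. Against the geometry's own level, going from B3LYP-D3(BJ)/def2-SVP to B3LYP-D3(BJ)/def2-TZVP//B3LYP-D3(BJ)/def2-SVP, in electronic energy in the gas phase, raises the barrier, counted from the reactant at its lowest located minimum, by 2.2 kcal/mol. From that same starting level, going from B3LYP-D3(BJ)/def2-SVP to ωB97X-D/def2-TZVP//B3LYP-D3(BJ)/def2-SVP, in electronic energy in the gas phase, raises the barrier, counted from the reactant at its lowest located minimum, by 2.5 kcal/mol.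

Last, where the step leads. The step ends with a -21.4 kcal/mol reaction energy in electronic energy between the minima at the two ends of the path at B3LYP-D3(BJ)/def2-SVP in the gas phase. It also shows a -24.5 kcal/mol reaction energy in electronic energy between the minima at the two ends of the path at ωB97M-V/def2-TZVP//B3LYP-D3(BJ)/def2-SVP in the gas phase.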